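What a forecaster had in hand here was the drawn reaction, the bonds that change, the names of the level and the medium, and the questions to answer; no computed number of any kind reached it. The reaction as drawn is `C/[N+:9]([CH2-:5])=[CH:2]/C.N#CC[CH:3]=[CH2:6]>>C[N:9]1[CH2:5][C@@H:3](CC#N)[CH2:6][C@@H:2]1C`. As drawn, from left to right, this step is a 1,3-dipolar cycloaddition of an azomethine ylide to an alkene. Partner A is `[CH2-:5]/[N+:9](C)=[CH:2]\C`, which bears C2, C5 and N9, and partner B is `[CH2:6]=[CH:3]CC#N`, which bears C3 and C6.

The drawing of partner A places N9 between two carbons and gives it a methyl group of its own. C2 is joined to N9 by a double bond and carries a methyl group, while C5 is a bare methylene end with the formal negative charge, and N9 has the formal positive charge. In partner B, C3 and C6 share the double bond. C6 is the terminal methylene end, and C3 carries the cyanomethyl arm. Two bonds form, C2-C6 and C5-C3. Both C2-N9 and C6-C3 drop to a single bond. The product is a five-membered ring with one nitrogen and no formal charge, and its drawing gives a defined configuration at C2 and at C3. The methyl groups and the cyano group stay as they were.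

The forecaster judged partner A to be a highly reactive ylide, since it saw no electron-withdrawing group on either terminus. Partner B was thought to be an essentially unactivated alkene, since the cyano group would sit one saturated carbon away from C3 and could not conjugate with the double bond. The forecaster reasoned that no strong pairing of donor and acceptor would arise. The barrier should then come mostly from the loss of translational and rotational freedom and from the distortion of the ylide out of planarity. A definite figure for that barrier was expected from these costs. The forecaster argued that the bare terminal carbon C6 would accept electron density more readily. C2-C6 should therefore be somewhat shorter than C5-C3 at the saddle point. The forecaster concluded that the transition state would be central, because the reaction should be strongly exergonic and the ylide reactive.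

Here the level is ωB97M-V/def2-TZVP//B3LYP-D3(BJ)/def2-SVP in the gas phase, energies are told in free energy (harmonic, 1 atm) and a barrier is measured from the complex of the two partners, save where something else is named.

The frontier orbitals are the place to begin. Partner A has the HOMO of partner A at -4.1 eV at B3LYP-D3(BJ)/def2-SVP and the LUMO of partner A at 0.2 eV at B3LYP-D3(BJ)/def2-SVP. Partner B has the HOMO of partner B at -7.9 eV at B3LYP-D3(BJ)/def2-SVP and the LUMO of partner B at -0.5 eV at B3LYP-D3(BJ)/def2-SVP. Setting the two pairings side by side, the gap from the HOMO of partner A to the LUMO of partner B at B3LYP-D3(BJ)/def2-SVP, 3.6 eV, is smaller than the gap from the HOMO of partner B to the LUMO of partner A at B3LYP-D3(BJ)/def2-SVP, 8.1 eV. Next comes the price of taking on the shape of the saddle point: the electronic distortion energy of partner B at B3LYP-D3(BJ)/def2-SVP in the gas phase, 6.6 kcal/mol, is smaller than that of partner A, 7.9 kcal/mol. Opposite these costs stands an electronic interaction energy of -18.3 kcal/mol between the two distorted partners at the transition state at B3LYP-D3(BJ)/def2-SVP in the gas phase.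

How high, then, is the climb from the complex? The calculation arrives at a barrier of 7.0 kcal/mol at ωB97M-V/def2-TZVP//B3LYP-D3(BJ)/def2-SVP in the gas phase, in free energy (harmonic, 1 atm), above the complex of the two partners. The blind forecast of 20.0 kcal/mol for the barrier in free energy (harmonic, 1 atm) above the complex of the two partners at ωB97M-V/def2-TZVP//B3LYP-D3(BJ)/def2-SVP in the gas phase came out 13.0 kcal/mol too high. For the whole step, the path runs in one stage, and its two ends are separated by a reaction energy of -56.4 kcal/mol at ωB97M-V/def2-TZVP//B3LYP-D3(BJ)/def2-SVP in the gas phase, in free energy (harmonic, 1 atm), between the minima at the two ends of the path.

The geometry of the saddle point can now be taken one bond at a time. The optimised structure has C2-C6 measuring 2.43 Å at the transition state. The forecast of 2.22 Å for C2-C6 came out 0.21 Å too short. The other forming bond appears as C5-C3 measuring 2.51 Å. The forecast of 2.31 Å for C5-C3 came out 0.20 Å too short. At the opposite end of the path stand C2-C6 measuring 1.55 Å at the product end of the path and C5-C3 measuring 1.56 Å. The structure is a true saddle point, with a single imaginary frequency of 286i cm-1. Within that mode, of the stretching of the two forming bonds in the imaginary mode, C2-C6 makes up 51%.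

Lengths alone leave open how much bonding has changed, and the electronic structure comes in here. Charges are IAO charges and bond orders are Wiberg bond orders in the IAO basis, at B3LYP-D3(BJ)/def2-SVP. The new bonds appear with C2-C6 with a bond order of 0.27 at the transition state and C5-C3 with a bond order of 0.26. Among the bonds present in the partners from the start, the computed structure has C2-N9 with a bond order of 1.31, C5-N9 with a bond order of 1.33 and C6-C3 with a bond order of 1.65. Between the two molecules, partner A has given up 0.19 e of charge at the transition state, and partner B has taken up 0.19 e of charge at the transition state.

How far has each new bond come along its own course? C2-C6 stands at 25% of its change in bond order at the transition state, and C5-C3 stands at 23% of its change in bond order. On average the two forming bonds stand at 24% of their change in bond order. The pair has a synchronicity of 0.96 at the transition state, and C2-C6 and C5-C3 are about equally far along at the transition state. The blind forecast that the transition state would be central does not hold: the saddle point is early.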